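Let us put the step on the board: `C(C[N:7](Cc1sccc1)[C@@H](c1cc2c(ccc(c2)Br)nc1OC)c1ccccc1)C[CH2:2][Br:5]>>c1(cc2c(nc(OC)c(c2)[C@H]([N+:7]2(CCC[CH2:2]2)Cc2sccc2)c2ccccc2)cc1)Br.[Br-:5]`. We look at N7 and see three carbon groups on it: a methylene that carries a thiophene ring, a stereogenic carbon that carries a phenyl ring and a methoxy-bearing bromoquinoline, and a chain of four carbons. That chain terminates in C2, a methylene carbon with Br5 on it; apart from Br5 and the chain, C2 bears only hydrogens. In kind, the step is a displacement of bromide by an amine of the same chain, which closes a ring. So N7-C2 forms and C2-Br5 breaks. The product carries a five-membered ring. In it, N7 has a positive formal charge, and Br5 stands apart as bromide.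

Three questions go up on the board. How long are the forming and breaking bonds at the transition state? What are their bond orders there? And how high is the barrier?

We begin with the reactant, which has C2-Br5 at 1.95 Å at the path's reactant end. The transition state has lengths of 2.05 Å for N7-C2 and 2.51 Å for C2-Br5 at the saddle point. On the other side, the product has an N7-C2 distance of 1.53 Å at the end of the path. Now we turn to the bond orders, and here the Wiberg bond orders were computed with GFN2-xTB. At the saddle point we find a bond order of 0.32 for N7-C2 at the transition state and a bond order of 0.55 for C2-Br5.

Now the height of the step. Energies and structures were taken from the neural network potential OrbMol v2. From here on, counting starts at the reactant-side minimum, with gas-phase free energy (298 K, 1 atm, low modes after Grimme), where nothing else is named. For this ring closure we find a 27.8 kcal/mol barrier. And where does the step finish? The computation finds a reaction energy that comes to 7.6 kcal/mol from the first minimum to the last, the products staying together as an ion pair. The path started from a single starting conformer. The potential was trained to match ωB97M-V/def2-TZVPD. The uphill reaction energy belongs to the gas phase. A polar solvent stabilises the ammonium and bromide ions, and there such a ring closure runs downhill.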